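What the forecaster could see was the pair of drawn structures, the list of bonds that change, and the method that would be applied. What it could not see was any number from the calculation. The reactant `[CH2:7]1[CH2:5]C2(CC2)[O:9]1` is a spiro compound in which a four-membered ring containing O9 shares one carbon with a cyclopropane. In labelled form the step is `C1CC12[O:9][CH2:7][CH2:5]2>>C1CC1([O+:9]=[CH-:7])[CH3:5]`. C5-C7 breaks and opens the four-membered ring. C7-H7 breaks and C5-H7 forms, so H7 passes from one carbon to its neighbour and C5 ends as a methyl group on the cyclopropane carbon. C7 is left in `[CH-:7]=[O+:9]C1([CH3:5])CC1` attached to O9 alone, drawn with a formal negative charge beside a positive oxygen. The three reacting atoms C5, C7 and H7 make up a three-membered ring at the transition state.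

The forecaster reasoned that this step is the reverse of the insertion of a divalent carbon into a bond between carbon and hydrogen. It reasoned that such an insertion should release much energy over a small barrier, so the reverse should cost a great deal. The forecaster thought that opening the small ring and donation from the lone pair of O9 toward the divalent carbon would soften this cost. The barrier was expected to lie only somewhat above the energy of the product. For the geometry, the forecaster pictured H7 bridging the two carbons, and it expected H7 to sit slightly closer to C7. The forecaster argued that a step so costly in energy should have a transition state that looks like the product, and it guessed a late one.

The geometry of the located saddle point comes before any energy. The calculation gives lengths of 1.32 Å for C5-H7 and 1.30 Å for C7-H7 and 2.10 Å for C5-C7 at the transition state. For reference, the same optimisation places C5-C7 at 1.54 Å at the reactant end of the path and C7-H7 at 1.10 Å. The motion across the saddle point has a single imaginary frequency of 1065i cm-1, and within that mode C5-H7 makes up 60% of the stretching of the three forming and breaking bonds in the imaginary mode, while C5-C7 makes up 3% of the stretching of the three forming and breaking bonds in the imaginary mode.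

How far the bonds have changed requires a convention: charges are IAO charges and bond orders are Wiberg bond orders in the IAO basis, at B3LYP-D3(BJ)/def2-SVP. With that convention the calculation finds that the three forming and breaking bonds have made 46% of their change in bond order on average at the transition state. The individual values are a C5-H7 bond order of 0.43, a C7-H7 bond order of 0.49 and a C5-C7 bond order of 0.56. The bond to oxygen shows a C7-O9 bond order of 1.04. The calculation also gives a synchronicity of 0.98 at the transition state, and the path has a single stage.

The energies need their own convention: barriers are counted from the minimum at the reactant end of the path; unless something else is named they are given in electronic energy, in the gas phase, at ωB97M-V/def2-TZVP//B3LYP-D3(BJ)/def2-SVP. According to the calculation, the same saddle point gives a barrier in electronic energy above the minimum at the reactant end of the path in the gas phase of 85.9 kcal/mol at B3LYP-D3(BJ)/def2-SVP, 86.8 kcal/mol at M06-2X/def2-TZVP and 86.1 kcal/mol at ωB97M-V/def2-TZVP. For the step as a whole the calculation gives a reaction energy of 45.2 kcal/mol in electronic energy between the minima at the two ends of the path at ωB97M-V/def2-TZVP//B3LYP-D3(BJ)/def2-SVP in the gas phase.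

The guesses can now be taken one at a time. For the forming bond, the blind forecast of 1.35 Å for C5-H7 at the transition state came out 0.03 Å too long, which counts as a hit. For the breaking bond to hydrogen, the forecast of 1.30 Å for C7-H7 came out exactly right, which counts as a hit. On the place of the saddle point along the path, the blind forecast that the transition state would be late does not hold: the saddle point is central. On the height of the saddle point, the blind forecast of 58.0 kcal/mol for the barrier in electronic energy above the minimum at the reactant end of the path at ωB97M-V/def2-TZVP//B3LYP-D3(BJ)/def2-SVP in the gas phase came out 28.1 kcal/mol too low.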